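What sits on and next to the reacting atoms can be read from the drawing: `c1cc([C:9]2=[CH:1][C:8](=[O:7])[C:2](=[O:3])[O:6]2)ccn1>>c1cc([C:9]([CH:1]=[C:8]=[O:7])=[O:6])ccn1.[C-:2]#[O+:3]`.

The step drawn here, read from left to right, is a loss of carbon monoxide from a furan-2,3-dione to an alpha-oxoketene.

What is the reactant? `[O:7]=[C:8]1[CH:1]=[C:9](c2ccncc2)[O:6][C:2]1=[O:3]` is a five-membered ring of C9, C1, C8, C2 and O6. C9 bears a pyridine ring, joined through the carbon opposite the ring nitrogen, and C1 carries one hydrogen. C8 and C2 are adjacent carbonyl carbons, with O7 on C8 and O3 on C2.

Which bonds break? O6-C2 breaks and C2-C8 breaks, which frees C2 and O3 as `[C-:2]#[O+:3]`. C2-O3 is a carbonyl double bond in the ring and the triple bond of carbon monoxide in this small product.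

What do the remaining atoms become? They make up the open chain `[O:7]=[C:8]=[CH:1][C:9](=[O:6])c1ccncc1`. O6-C9 rises to a double bond, and C9 is then a ketone carbon bearing the pyridine ring. C1-C9 drops to a single bond. C8-C1 rises to a double bond, and C8 stands between C1 and O7 as the ketene carbon.

The geometries are those optimised in the gas phase, and a solvent model enters by single-point energies on them; each barrier stands above the reactant at its lowest located minimum; every barrier here is an electronic energy at B3LYP-D3(BJ)/def2-SVP. This step has a barrier of 27.6 kcal/mol in the gas phase and one of 30.8 kcal/mol in a conductor-like polarizable continuum model of acetonitrile: the change of medium shifts the barrier by +3.2 kcal/mol. Across the 368 steps counted in this class, the shifts centre on a median of +3.1 kcal/mol, with eight of ten inside +1.8 kcal/mol to +3.7 kcal/mol; this step is one of the counted; it lies within that span. If a further step of this class is in question, add 3.1 kcal/mol to its barrier in the gas phase to estimate the one in the conductor-like model of acetonitrile; the margin that goes with the estimate is 1.3 kcal/mol, the farthest that the span runs from its median; such a margin leaves the continuum model's own error aside. Carried out on this step, the rule gives 27.6 kcal/mol plus 3.1 kcal/mol, that is 30.7 kcal/mol, beside 30.8 kcal/mol computed in the conductor-like model of acetonitrile, and that leaves 0.1 kcal/mol, inside the margin; without the 3.1 kcal/mol of the rule the gap is 3.2 kcal/mol.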